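`Cc1ccc(C[CH:8]=[O+:6][BH-:7](C)C)cc1`

On the left of the board we have boron and oxygen bonded to each other. B7 carries two methyl groups and H7, and it bears a formal minus charge. O6 bears the formal plus charge and is double-bonded to C8. C8 in turn holds one hydrogen and a methylene group, and that methylene leads to a six-membered benzene ring with a methyl group in the para position. Let us write the whole step down: `Cc1ccc(C[CH:8]=[O+:6][BH-:7](C)C)cc1>>Cc1ccc(C[CH2:8][O:6][B:7](C)C)cc1`. The step drawn here, read from left to right, is a hydride shift from boron to carbon in the Lewis adduct of a borane and a carbonyl compound.

Now we hold the two sides against each other and read off what changes around these three heavy atoms. H7-C8 forms and B7-H7 breaks. C8-O6 drops to a single bond. On the right, neither B7 nor O6 bears a formal charge, B7 holds its two methyl groups and O6, and C8 holds two hydrogens. The ring and its methyl group are drawn alike on both sides.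

The saddle point between these two ends and the minima on both sides are optimised at B3LYP-D3(BJ)/def2-SVP. The other three levels are single points on those geometries. That leaves two things open for us. How high is the barrier for H7 on its way across? And how far does that number differ from level to level?

We fix the convention for everything that comes next: barriers are counted from the minimum at the reactant end of the path; unless something else is named they are given in electronic energy, in the gas phase, at B3LYP-D3(BJ)/def2-SVP.

We take the shifts before the barriers, beginning with the dispersion term: at B3LYP-D3(BJ)/def2-SVP, in electronic energy, the D3(BJ) dispersion term moves the barrier, counted from the minimum at the reactant end of the path, by 0.8 kcal/mol, which counts as about the same. Now we bring in a second name on the board: set against B3LYP-D3(BJ)/def2-SVP, PBE0-D3(BJ)/def2-SVP//B3LYP-D3(BJ)/def2-SVP lowers the barrier, counted from the minimum at the reactant end of the path, by 1.2 kcal/mol, both in electronic energy in the gas phase. Then comes the remaining entry, with its own basis set: set against B3LYP-D3(BJ)/def2-SVP, ωB97X-D/6-311+G(d,p)//B3LYP-D3(BJ)/def2-SVP moves the barrier, counted from the minimum at the reactant end of the path, by 0.6 kcal/mol, which counts as about the same, both in electronic energy in the gas phase.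

With those written down, we turn to the barriers themselves, in the same order. The calculation has H7, on its way from B7 to C8, facing a barrier of 11.1 kcal/mol in electronic energy above the minimum at the reactant end of the path at B3LYP-D3(BJ)/def2-SVP in the gas phase. Next on the board goes a barrier of 11.8 kcal/mol in electronic energy above the minimum at the reactant end of the path at B3LYP/def2-SVP//B3LYP-D3(BJ)/def2-SVP in the gas phase. Then we write a barrier of 9.9 kcal/mol in electronic energy above the minimum at the reactant end of the path at PBE0-D3(BJ)/def2-SVP//B3LYP-D3(BJ)/def2-SVP in the gas phase. The final entry in this column is a barrier of 10.5 kcal/mol in electronic energy above the minimum at the reactant end of the path at ωB97X-D/6-311+G(d,p)//B3LYP-D3(BJ)/def2-SVP in the gas phase.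

One more column remains, for the two ends of the path. How far apart do the charged adduct on the left and the neutral structure on the right lie? The calculation assigns the step a -48.1 kcal/mol reaction energy in electronic energy between the minima at the two ends of the path at B3LYP-D3(BJ)/def2-SVP in the gas phase. Beneath it we write a -45.6 kcal/mol reaction energy in electronic energy between the minima at the two ends of the path at B3LYP/def2-SVP//B3LYP-D3(BJ)/def2-SVP in the gas phase. Then comes a -49.5 kcal/mol reaction energy in electronic energy between the minima at the two ends of the path at PBE0-D3(BJ)/def2-SVP//B3LYP-D3(BJ)/def2-SVP in the gas phase. We close the column with a -48.6 kcal/mol reaction energy in electronic energy between the minima at the two ends of the path at ωB97X-D/6-311+G(d,p)//B3LYP-D3(BJ)/def2-SVP in the gas phase.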